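`Cl/[CH:5]=[CH:1]/[CH:8]=[CH2:2].O=C/[CH:9]=[CH:7]/C(F)(F)F`

Student: How high is the barrier of this cycloaddition, and what do the other levels of theory give for the same saddle point?

Start with the ring in which the bonds change. At the saddle point the reacting atoms form a ring of six: C5, C1, C8 and C2 from the diene `C=C/C=C/Cl`, and C9 and C7 from its partner `O=C/C=C/C(F)(F)F`. With labels the whole step is `Cl/[CH:5]=[CH:1]/[CH:8]=[CH2:2].O=C/[CH:9]=[CH:7]/C(F)(F)F>>O=C[C@H:9]1[CH2:2][CH:8]=[CH:1][C@@H:5](Cl)[C@@H:7]1C(F)(F)F`. The diene carries its chlorine on C5 and ends in a methylene group at C2. In the other molecule C9 bears the aldehyde group and C7 the trifluoromethyl group. Two bonds form: C2-C9 is a new bond, and C5-C7 is a new bond as well. Inside the diene, C2-C8 drops to a single bond and C1-C5 drops to a single bond, while C8-C1 rises to a double bond. In the partner, C9-C7 drops to a single bond. The product `O=C[C@H]1CC=C[C@@H](Cl)[C@@H]1C(F)(F)F` is a cyclohexene with chlorine, trifluoromethyl group and aldehyde group on three neighbouring ring carbons. The transition state is endo, with the diene s-cis.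

Now the energies, and a convention is needed for them: barriers are counted from the separated molecules; unless something else is named they are given in electronic energy, in the gas phase, at B3LYP-D3(BJ)/def2-SVP. The saddle point and the minima on both sides were optimised at that level, and every other level is a single point on those geometries. What does the geometry's own level give for the climb? The answer is an 8.5 kcal/mol barrier in electronic energy above the separated molecules at B3LYP-D3(BJ)/def2-SVP in the gas phase.

How high does the same saddle point stand at the other levels? I take them by name, one after another. Leaving the basis set as it is, you get a 20.5 kcal/mol barrier in electronic energy above the separated molecules at B3LYP/def2-SVP//B3LYP-D3(BJ)/def2-SVP in the gas phase. With the other basis set there is a 20.6 kcal/mol barrier in electronic energy above the separated molecules at B3LYP/6-31G(d)//B3LYP-D3(BJ)/def2-SVP in the gas phase. Next comes a 12.6 kcal/mol barrier in electronic energy above the separated molecules at M06-2X/6-311+G(d,p)//B3LYP-D3(BJ)/def2-SVP in the gas phase. Then there is a 16.6 kcal/mol barrier in electronic energy above the separated molecules at ωB97X-D/6-311+G(d,p)//B3LYP-D3(BJ)/def2-SVP in the gas phase. The list of barriers ends with a 16.3 kcal/mol barrier in electronic energy above the separated molecules at ωB97M-V/def2-TZVP//B3LYP-D3(BJ)/def2-SVP in the gas phase.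

And what is released on the way to the product? At the geometry's own level the calculation finds a reaction energy of -46.4 kcal/mol in electronic energy between the separate, relaxed molecules of the two sides at B3LYP-D3(BJ)/def2-SVP in the gas phase. The next two values are a reaction energy of -35.4 kcal/mol in electronic energy between the separate, relaxed molecules of the two sides at B3LYP/def2-SVP//B3LYP-D3(BJ)/def2-SVP in the gas phase and a reaction energy of -34.1 kcal/mol in electronic energy between the separate, relaxed molecules of the two sides at B3LYP/6-31G(d)//B3LYP-D3(BJ)/def2-SVP in the gas phase. After these stands a reaction energy of -47.9 kcal/mol in electronic energy between the separate, relaxed molecules of the two sides at M06-2X/6-311+G(d,p)//B3LYP-D3(BJ)/def2-SVP in the gas phase. The remaining two are a reaction energy of -47.2 kcal/mol in electronic energy between the separate, relaxed molecules of the two sides at ωB97X-D/6-311+G(d,p)//B3LYP-D3(BJ)/def2-SVP in the gas phase and a reaction energy of -46.3 kcal/mol in electronic energy between the separate, relaxed molecules of the two sides at ωB97M-V/def2-TZVP//B3LYP-D3(BJ)/def2-SVP in the gas phase.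

Finally, how does each barrier stand against that of the geometry's own level? In the same order: going from B3LYP-D3(BJ)/def2-SVP to B3LYP/def2-SVP//B3LYP-D3(BJ)/def2-SVP, in electronic energy in the gas phase, raises the barrier, counted from the separated molecules, by 12.0 kcal/mol. Going from B3LYP-D3(BJ)/def2-SVP to B3LYP/6-31G(d)//B3LYP-D3(BJ)/def2-SVP, in electronic energy in the gas phase, raises the barrier, counted from the separated molecules, by 12.1 kcal/mol. Going from B3LYP-D3(BJ)/def2-SVP to M06-2X/6-311+G(d,p)//B3LYP-D3(BJ)/def2-SVP, in electronic energy in the gas phase, raises the barrier, counted from the separated molecules, by 4.1 kcal/mol. Going from B3LYP-D3(BJ)/def2-SVP to ωB97X-D/6-311+G(d,p)//B3LYP-D3(BJ)/def2-SVP, in electronic energy in the gas phase, raises the barrier, counted from the separated molecules, by 8.1 kcal/mol. Going from B3LYP-D3(BJ)/def2-SVP to ωB97M-V/def2-TZVP//B3LYP-D3(BJ)/def2-SVP, in electronic energy in the gas phase, raises the barrier, counted from the separated molecules, by 7.8 kcal/mol.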